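The groups at the reacting atoms can be read off the reaction as drawn, `O=C(c1ccc([C:6]#[N+:5][S-:4])cc1)C(F)(F)F.Cl[C:8]#[CH:2]>>O=C(c1ccc(-[c:6]2[n:5][s:4][cH:2][c:8]2Cl)cc1)C(F)(F)F`. The step drawn here, read from left to right, is a 1,3-dipolar cycloaddition of a nitrile sulfide to an alkyne. The nitrile sulfide `O=C(c1ccc([C:6]#[N+:5][S-:4])cc1)C(F)(F)F` carries its reacting chain of C6, N5 and S4 on a benzene ring. C6 is bonded directly to a ring carbon, and the position para to that carbon bears a trifluoroacetyl group, a ketone carbonyl joined to a trifluoromethyl group. The chain holds no further substituent: N5 carries the formal positive charge, and S4, the terminal atom, carries the formal negative charge. C6 is joined to N5 by a triple bond, and N5 is joined to S4 by a single bond. The alkyne `[CH:2]#[C:8]Cl` is a terminal one: C8 bears the chlorine atom, C2 bears the hydrogen atom, and a triple bond joins the two carbons. Two bonds form. C6-C8 links the nitrile sulfide carbon to the chlorine-bearing alkyne carbon, and S4-C2 links the terminal sulfur to the hydrogen-bearing alkyne carbon. In the product `O=C(c1ccc(-[c:6]2[n:5][s:4][cH:2][c:8]2Cl)cc1)C(F)(F)F`, these two new bonds close a five-membered ring of C6, N5, S4, C2 and C8. C6 now bears the benzene ring, C8 the chlorine atom and C2 the hydrogen atom. C6-N5 and C8-C2, drawn as triple bonds in the reactants, are ring bonds of the new ring. The formal charges on N5 and S4 are absent from the drawn product, and every atom of the two reactants stands in it. Electronic energies in the gas phase, barriers from the separated molecules; both levels on geometries from B3LYP-D3(BJ)/def2-SVP. -2.3 kcal/mol: by so much this step's barrier moves from M06-2X/def2-TZVP, 14.2 kcal/mol, to ωB97M-V/def2-TZVP, 11.9 kcal/mol. For that change the class's median is -1.8 kcal/mol over 298 steps computed alike; eight of ten lie between -2.5 kcal/mol and -1.2 kcal/mol; this step lies inside that span. A next step of this class computed alike: its barrier at M06-2X/def2-TZVP plus the class's median, give or take 0.7 kcal/mol, is what to expect at ωB97M-V/def2-TZVP: it held in eight of ten or more of these steps. For this step too the sum came within the allowance: 12.4 kcal/mol, 0.5 kcal/mol from its barrier at ωB97M-V/def2-TZVP.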